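What can be trusted before any number is the drawing: `CO[C:2]1=[C:4](OC)[C@@H:1](C(C)C)[C:7]1=O>>CO[C:2](/[C:4](OC)=[CH:1]\C(C)C)=[C:7]=O`. On the left stands a four-membered ring of C2, C4, C1 and C7. C2 and C4 each carry a methoxy group, and the ring double bond joins them. C1 is the saturated ring carbon, and it bears one hydrogen and an isopropyl group. C7 is the carbonyl carbon, bonded to both C1 and C2. On the right the ring is gone, and C7 stands between C2 and its oxygen in a ketene unit. What has to change can be counted off the two sides. C7-C1 breaks. C7-C2 rises to a double bond, C4-C1 rises to a double bond, and C2-C4 drops to a single bond. Nothing new is joined: every pair of atoms bonded on the right was already bonded on the left.

The step drawn here, read from left to right, is an electrocyclic ring opening of a cyclobutenone to a vinylketene.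

What could one anticipate from the structures alone? One would expect the methoxy groups on C2 and C4 to lower the barrier of a bare ring for the most part. The forecaster reasoned that the group on C2 would ease the charge developing at the central ketene carbon. The forecaster thought that the group on C4 would ease the forming enol ether double bond. The isopropyl group on C1 was thought to add a small cost as it turned toward the ketene fragment. The forecaster reasoned that with no atom transferred the step would be one bond stretch coupled to twisting of the termini, and that the path would run in one stage with no hidden intermediate. The forecaster pictured a central transition state with the termini partly twisted.

That leaves three things to check: how high the crest is, where it lies, and how many stages the path has. A sceptic first wants the terms fixed: energies are given in electronic energy at B3LYP-D3(BJ)/def2-SVP in the gas phase, unless something else is named, and a barrier is counted from the minimum at the reactant end of the path. The charges are IAO charges and the bond orders are of Wiberg's kind, in the IAO basis.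

The bond to watch is C7-C1. Where does it stand close to the reactant end, and how high is the molecule there? At 4% of the stretch of the path in which the bonds change the electronic energy at B3LYP-D3(BJ)/def2-SVP in the gas phase is 14.0 kcal/mol above the minimum at the reactant end of the path, with C7-C1 at 1.64 Å (bond order 0.84).

Where along the climb does this bond pass the midway mark of its change? C7-C1 is half changed at 42% of the stretch of the path in which the bonds change.

Further along, how long is C7-C1, and how much of a bond does it remain? At 50% of the stretch of the path in which the bonds change the electronic energy at B3LYP-D3(BJ)/def2-SVP in the gas phase is 30.8 kcal/mol above the minimum at the reactant end of the path, with C7-C1 at 2.23 Å (bond order 0.37).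

Now the crest itself has to be located. The transition state lies at 54% of the stretch of the path in which the bonds change. Concerning its position, the blind forecast that the transition state would be central does not hold: judged by how far the bond changes have come, the transition state is late.

How high is that crest? The transition state presents a barrier of 30.9 kcal/mol in electronic energy above the minimum at the reactant end of the path at B3LYP-D3(BJ)/def2-SVP in the gas phase. Set beside it is a barrier of 34.1 kcal/mol in electronic energy above the minimum at the reactant end of the path at ωB97M-V/def2-TZVP//B3LYP-D3(BJ)/def2-SVP in the gas phase. The blind forecast of 29.0 kcal/mol for the barrier in electronic energy above the minimum at the reactant end of the path at B3LYP-D3(BJ)/def2-SVP in the gas phase was 1.9 kcal/mol too low, which counts as a hit.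

One more look at the atoms is needed, at the far edge of the stretch: what is left of C7-C1 there? At 100% of the stretch of the path in which the bonds change the electronic energy at B3LYP-D3(BJ)/def2-SVP in the gas phase is 25.1 kcal/mol above the minimum at the reactant end of the path, with C7-C1 at 2.76 Å (bond order 0.09). At 100% of that stretch the path is not yet at its end: the energy there lies 4.8 kcal/mol above the minimum at the product end of the path. The step carries a 20.3 kcal/mol reaction energy in electronic energy between the minima at the two ends of the path at B3LYP-D3(BJ)/def2-SVP in the gas phase.

How many stages does the path have? The blind forecast that the path would run in one stage holds: the path has a single stage.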